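In `C(=C1/O[C@@H]2[C@@H](/C(C[C@@H](C2)C)=N/OC[C:6]#[CH:8])[C@@]1(C)O)/CC(C)C.[N:2](c1ccc(cc1)OC)=[N+:3]=[N-:7]>>[cH:8]1[n:2]([n:3][n:7][c:6]1CO/N=C1/[C@@H]2[C@H](C[C@@H](C)C1)O/C(=C\CC(C)C)[C@@]2(O)C)-c1ccc(cc1)OC` the bonds to make are C8-N2 and C6-N7. Neither exists on the reactant side, where C8 and C6 are the two alkyne carbons of the substrate and N2 and N7 are the two outer nitrogens of the anisyl azide. N3, the central nitrogen, is bonded to both of them. No drawn bond breaks outright: C8-C6 and N3-N7 remain bonded in the product. The new ring of the product is five-membered. The reaction is a cycloaddition of an azide to a terminal alkyne that gives the 1,4-triazole.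

What sits on the reacting atoms? C8 carries its hydrogen, and C6 carries the methylene group bonded to the oxygen of the oxime ether. N2 carries the anisyl ring, and N7 carries no group at all. The two ends of each reacting molecule are thus unlike. Do the two new bonds differ in length at the transition state? C6-N7 at the saddle, 2.15 Å, is longer than C8-N2, 2.09 Å. The triazole ring itself has C8-N2 at 1.35 Å at the path's end and a C6-N7 distance of 1.36 Å at the product end of the path.

Distances alone leave the bonding open. How much bonding lies between the new pairs of atoms at the saddle point, and how much remains in C8-C6 and N3-N7? GFN2-xTB yielded charges and Wiberg bond orders. The two new contacts show a bond order of 0.28 for C8-N2 in the transition state and a bond order of 0.28 for C6-N7. The alkyne unit and the azide unit show a bond order of 2.55 for C8-C6 and a bond order of 2.10 for N3-N7.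

How high, then, does this saddle point stand? Barriers start from the isolated molecules, as gas-phase electronic energy. The neural network potential OrbMol v2 produced coordinates and energies. The potential approximates ωB97M-V/def2-TZVPD. Geometries and energies both include a correction from a small network trained on like steps at the potential's target DFT level. The calculation arrives at a barrier of 15.8 kcal/mol. And what is the energy balance of the whole step? The drawn reaction carries a -77.1 kcal/mol reaction energy between the isolated, relaxed molecules of the two sides. The barrier belongs to one starting conformer.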